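Start with the drawing, since everything below hangs on it: `COC(=O)C[C:1]1([O:8]C(C)C)[N:4]=[N:7]1>>COC(=O)C[C:1][O:8]C(C)C.[N:4]#[N:7]`. The reactant holds a three-membered ring of one carbon and two nitrogens, with a double bond between the nitrogens. C1 is the ring carbon. It bears an isopropoxy group through O8 and a methylene group, and that methylene leads on to the methyl ester.

As drawn, from left to right, this step is a loss of dinitrogen from a diazirine to a carbene.

Two bonds have to break, C1-N4 and C1-N7. The two nitrogens leave as `[N:4]#[N:7]`, and `COC(=O)C[C:1][O:8]C(C)C` remains, with C1 bonded to O8 and the methylene. Questions to keep in view: do the two ring bonds stretch alike on the way to the saddle point? What do N4-N7 and C1-O8 look like there? Where between reactant and product does the saddle point lie? How high is the barrier, and where does the step end?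

A note on definitions for later: charges are IAO charges and bond orders are Wiberg bond orders in the IAO basis, at B3LYP-D3(BJ)/def2-SVP. The ring starts out with a C1-N4 distance of 1.47 Å at the reactant end of the path and a C1-N7 distance of 1.45 Å. Moving along the path, the optimised structure has C1-N4 at 2.04 Å and C1-N7 at 1.70 Å at the transition state. In bond orders, the bond order of C1-N4 at the transition state, 0.50, is smaller than that of C1-N7, 0.69. C1-N4 stands at 46% of its change in bond order at the transition state, and C1-N7 stands at 27% of its change in bond order. How is the motion across the saddle shared out? The calculation has a single imaginary frequency of 493i cm-1, and of the stretching of the two breaking bonds in the imaginary mode, C1-N4 makes up 58%.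

Next, the two remaining bonds. The same structure carries a bond order of 2.30 for N4-N7 at the transition state and a bond order of 1.32 for C1-O8. What happens to the charge on the ring carbon? C1 carries 0.34 e on C1 at the reactant end of the path and 0.18 e on C1 at the transition state.

Now the position on the path. The two breaking bonds have made 37% of their change in bond order on average. The saddle point is early, and along the path the bonds change in one stage.

Finally, the energies. Unless the sentence names something else, read every energy as electronic energy at ωB97M-V/def2-TZVP on geometries from B3LYP-D3(BJ)/def2-SVP in the gas phase and every barrier as measured from the minimum at the reactant end of the path. The calculation puts the climb at a 29.4 kcal/mol barrier at ωB97M-V/def2-TZVP//B3LYP-D3(BJ)/def2-SVP in the gas phase, in electronic energy, above the minimum at the reactant end of the path. The step ends with a reaction energy of -4.3 kcal/mol at ωB97M-V/def2-TZVP//B3LYP-D3(BJ)/def2-SVP in the gas phase, in electronic energy, between the minima at the two ends of the path.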